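`CC[C:6](=[O:1])/[C:3](C)=[C:9](/C)[O:2][SiH:5](C)C`

One position changes in this series: C3, which carries a methyl, formyl, chloro, fluoro, trifluoromethyl or difluoromethyl group. Before any comparison means anything, what has to be known is what the six reactions share. The methyl member shows the common reaction: `CC[C:6](=[O:1])/[C:3](C)=[C:9](/C)[O:2][SiH:5](C)C>>CC/[C:6]([O:1][SiH:5](C)C)=[C:3](\C)[C:9](C)=[O:2]`. In every member the chain runs O1, C6, C3, C9, O2, and in the reactant Si5 is bonded to O2. O1-Si5 forms and O2-Si5 breaks, so the silicon passes from one oxygen to the other. C6-C3 rises to a double bond and C9-O2 rises to a double bond, while O1-C6 drops to a single bond and C3-C9 drops to a single bond.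

Where does the varied group sit relative to these changes? It stands on C3, the middle atom of the chain, two bonds from either oxygen. As drawn, the members fall into two groups. In the chloro member `CC[C:6](=[O:1])/[C:3](Cl)=[C:9](/C)[O:2][SiH:5](C)C` and the fluoro member `CC[C:6](=[O:1])/[C:3](F)=[C:9](/C)[O:2][SiH:5](C)C`, a halogen atom is bonded directly to C3. In the other four, a carbon is bonded to C3. That carbon bears fluorine in the trifluoromethyl member `CCC(=O)/C(=C(/C)O[SiH](C)C)C(F)(F)F` and the difluoromethyl member `CCC(=O)/C(=C(/C)O[SiH](C)C)C(F)F`, and a doubly bonded oxygen in the formyl member `CCC(=O)/C(C=O)=C(/C)O[SiH](C)C`.

Does a change at this distance from the silicon alter the barrier at all, and by how much? A sceptic wants the terms fixed before the figures: barriers are counted from the reactant at its lowest located minimum; unless something else is named they are given in electronic energy, in the gas phase, at ωB97M-V/def2-TZVP//B3LYP-D3(BJ)/def2-SVP. Take the methyl and formyl groups as a pair. Here, the barrier in electronic energy above the reactant at its lowest located minimum at ωB97M-V/def2-TZVP//B3LYP-D3(BJ)/def2-SVP in the gas phase for the methyl member, 5.7 kcal/mol, and that for the formyl member, 4.9 kcal/mol, are about the same. The two fluorinated carbon groups form the next pair, and the barrier in electronic energy above the reactant at its lowest located minimum at ωB97M-V/def2-TZVP//B3LYP-D3(BJ)/def2-SVP in the gas phase for the trifluoromethyl member, 5.3 kcal/mol, and that for the difluoromethyl member, 6.2 kcal/mol, are about the same. Now the halogen atoms on C3. For the chloro group the calculation finds a barrier for the chloro member of 7.0 kcal/mol in electronic energy above the reactant at its lowest located minimum at ωB97M-V/def2-TZVP//B3LYP-D3(BJ)/def2-SVP in the gas phase. For the fluoro group, the highest barrier in electronic energy above the reactant at its lowest located minimum at ωB97M-V/def2-TZVP//B3LYP-D3(BJ)/def2-SVP in the gas phase in the series is 9.8 kcal/mol, for the fluoro member. The six members span a range of 4.9 kcal/mol between the lowest and the highest value of the barrier in electronic energy above the reactant at its lowest located minimum at ωB97M-V/def2-TZVP//B3LYP-D3(BJ)/def2-SVP in the gas phase in the series.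

Barriers alone leave the next question open: what else changes from member to member? Take one quantity at a time, and begin with the balance between the two sides of the reaction. How does the reaction energy run across the same groups? The first pair gives a reaction energy of 0.9 kcal/mol in electronic energy between the separate, relaxed molecules of the two sides at ωB97M-V/def2-TZVP//B3LYP-D3(BJ)/def2-SVP in the gas phase for the methyl member and a reaction energy of -0.4 kcal/mol in electronic energy between the separate, relaxed molecules of the two sides at ωB97M-V/def2-TZVP//B3LYP-D3(BJ)/def2-SVP in the gas phase for the formyl member. The halogen pair gives a reaction energy of -0.1 kcal/mol in electronic energy between the separate, relaxed molecules of the two sides at ωB97M-V/def2-TZVP//B3LYP-D3(BJ)/def2-SVP in the gas phase for the chloro member and a reaction energy of 0.0 kcal/mol in electronic energy between the separate, relaxed molecules of the two sides at ωB97M-V/def2-TZVP//B3LYP-D3(BJ)/def2-SVP in the gas phase for the fluoro member. The fluorinated carbon pair gives a reaction energy of -0.3 kcal/mol in electronic energy between the separate, relaxed molecules of the two sides at ωB97M-V/def2-TZVP//B3LYP-D3(BJ)/def2-SVP in the gas phase for the trifluoromethyl member and a reaction energy of -0.1 kcal/mol in electronic energy between the separate, relaxed molecules of the two sides at ωB97M-V/def2-TZVP//B3LYP-D3(BJ)/def2-SVP in the gas phase for the difluoromethyl member.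

The saddle point itself still has to be examined, and for that the terms need fixing once more: charges are IAO charges and bond orders are Wiberg bond orders in the IAO basis, at B3LYP-D3(BJ)/def2-SVP. Where on the path does the saddle point lie? In the calculation, the transition state is central in all six members. What about the two bonds at silicon, in the fluoro member to begin with? Here O1-Si5 has covered 61% of the way to its product bond order at the transition state of the fluoro member, and O2-Si5 has covered 38% of the way to its product bond order. And in the formyl member? There O1-Si5 has covered 60% of the way to its product bond order at the transition state of the formyl member, and O2-Si5 has covered 37% of the way to its product bond order.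

One quantity remains to be checked in these two members: how is charge spread over the three atoms that exchange a bond? The fluoro saddle point carries -0.45 e on O1 at the transition state of the fluoro member, -0.48 e on O2 and 1.13 e on Si5. The formyl saddle point carries -0.44 e on O1 at the transition state of the formyl member, -0.45 e on O2 and 1.13 e on Si5.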